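Take the step as drawn: `COC(=O)[C:4](=[CH2:6])[CH2:3][O:7][C:1]#[N:9]>>COC(=O)[C:4]([CH2:6][N:9]=[C:1]=[O:7])=[CH2:3]`. Which groups do you see at the reacting atoms? On the left, C4 carries a methyl ester group and stands between two methylene carbons: C6, double-bonded to it, and C3, which bears the oxygen O7. That oxygen bears the cyano group, with C1 triple-bonded to N9.

The step drawn here, read from left to right, is a [3,3]-sigmatropic rearrangement of an allylic cyanate or thiocyanate to an isocyanate or isothiocyanate.

Which bonds must change? O7-C3 breaks and N9-C6 forms. What becomes of the bonds between them? You can read it from the product: C4-C6 drops to a single bond and C3-C4 rises to a double bond. At the other end of the molecule, C1-O7 rises to a double bond, and N9-C1, triple on the left, is a double bond on the right. You now have an isocyanate group, with N9 on C6, and C3 is the terminal methylene carbon of the alkene. At the saddle point the reacting atoms form a ring of six atoms.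

All barriers rest on electronic energies from B3LYP-D3(BJ)/def2-SVP; no structure was relaxed in a solvent model: each such model acts on the gas-phase geometries as they are; each barrier stands above the reactant at its lowest located minimum. The barrier of this step is 15.1 kcal/mol in a conductor-like polarizable continuum model of acetonitrile, 14.5 kcal/mol in the SMD (solvation model based on density) continuum model of acetonitrile: a change of -0.6 kcal/mol. In the class as counted, 384 steps, the same change of model shifts the barrier by -0.7 kcal/mol in the median, and by -1.3 kcal/mol to -0.3 kcal/mol in eight of ten; this step, itself counted, lies within that span. With a further step of the class in view, take 0.7 kcal/mol off the value in the conductor-like model of acetonitrile, and the result estimates that step's barrier in the SMD model of acetonitrile; the margin on that is 0.6 kcal/mol, the farthest that the span runs from its median; the margin takes up the spread of the shift: how near a continuum model comes to a real solvent is another matter; the margin of this class is larger than half of its median shift (0.6 kcal/mol against 0.7 kcal/mol): in eight of ten counted steps the barrier shifts the same way, by -1.3 kcal/mol at one end and -0.3 kcal/mol at the other. Worked through for this step, 15.1 kcal/mol less 0.7 kcal/mol equals 14.4 kcal/mol, beside 14.5 kcal/mol computed in the SMD model of acetonitrile; the gap, 0.1 kcal/mol, lies inside the margin; had nothing been taken off, 0.6 kcal/mol would lie between the two.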